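What path does the step `COC(=O)[C:1]1=[CH:9][C@:5](C)([C:3](C)=O)[CH:2]=[CH:4]1>>COC(=O)[C:1]1=[CH:4][C@@H:2]([C:3](C)=O)[C:5](C)=[CH:9]1` follow, and how high is its barrier?

C5 is a ring carbon that carries a methyl group and an acetyl group, and the carbonyl carbon of that acetyl group is C3. On one side of C5 stands C2, a ring carbon with one hydrogen, double-bonded to C4. On the other side of C5 stands C9, also with one hydrogen, double-bonded to C1. C1 carries the ester group and is joined to C4. The ring of the reactant has five carbon atoms.

Comparing the two drawings gives the bonds that must change. C3-C5 breaks and C3-C2 forms. Around the ring, C2-C4 and C1-C9 each drop to a single bond, while C5-C9 and C4-C1 each rise to a double bond. The methyl group stays on C5, and C2 keeps its place in the ring as the new bearer of the acetyl group.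

As drawn, from left to right, this step is a [1,5]-sigmatropic shift of an acyl group around a cyclopentadiene ring.

From the structures one would expect the shift of a neutral carbon substituent to be intrinsically demanding. The forecaster reasoned that C3 would stay bound to the ring throughout and pivot from C5 to C2, so the two bonds should change in concert. The forecaster expected the energy release of the step to be slight, and it inferred that the transition state should lie near the middle of the path. The forecaster concluded that no intermediate could form, and that the path should run through a single transition state.

Now the path itself. Unless something else is named, an energy here is an electronic energy at B3LYP-D3(BJ)/def2-SVP in the gas phase and a barrier is counted from the minimum at the reactant end of the path. Bond orders are Wiberg bond orders in the IAO basis.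

Attention goes to C3 and its two ring partners, C5 and C2: once 23% of the stretch of the path in which the bonds change lies behind, the electronic energy at B3LYP-D3(BJ)/def2-SVP in the gas phase has come to 10.9 kcal/mol above the minimum at the reactant end of the path; C3-C2 measures 2.21 Å (bond order 0.09), C3-C5 measures 1.70 Å (0.76).

Where does the transition state lie? The transition state comes at 47% of the stretch of the path in which the bonds change. On its position, the blind forecast that the transition state would be central holds: judged by how far the bond changes have come at the transition state, 49% on average (under 40% early, over 60% late), the transition state is central; the per cent of the stretch says where it lies on the way, which is another measure.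

For the climb to this point, the calculation finds a barrier that comes to 25.3 kcal/mol in electronic energy above the minimum at the reactant end of the path at ωB97M-V/def2-TZVP//B3LYP-D3(BJ)/def2-SVP in the gas phase. Beside it stands a barrier that comes to 21.7 kcal/mol in electronic energy above the minimum at the reactant end of the path at B3LYP-D3(BJ)/def2-SVP in the gas phase. The blind forecast of 33.0 kcal/mol for the barrier in electronic energy above the minimum at the reactant end of the path at B3LYP-D3(BJ)/def2-SVP in the gas phase turned out 11.3 kcal/mol too high.

Do the two bonds change together or one after the other? C3-C5 has made half of its change by 42% of the stretch of the path in which the bonds change, and C3-C2 has made half of its change by 53% of that stretch. The blind forecast that the two bonds would change together along the path has the numbers leaning against it: they put C3-C5 ahead of C3-C2, though not by enough on every measure for a firm call. For the profile as a whole, the forecast that the path would run in one stage holds: along the path the bonds change in one stage.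

Now C2 and C5 once more, each seen from C3: once 99% of the stretch of the path in which the bonds change lies behind, the electronic energy at B3LYP-D3(BJ)/def2-SVP in the gas phase has come to 2.6 kcal/mol above the minimum at the reactant end of the path; C3-C2 measures 1.58 Å (bond order 0.87), C3-C5 measures 2.37 Å (0.04).

The path goes on beyond the point at 99% of that stretch: the energy there is still 6.0 kcal/mol above the minimum at the product end of the path. The step has a reaction energy of -3.4 kcal/mol in electronic energy between the minima at the two ends of the path at B3LYP-D3(BJ)/def2-SVP in the gas phase.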